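One bond has to be made and one broken in `C[C:3](=O)[O:5]/[CH:2]=[CH:9]\[C:7](c1ccco1)=[O:8]>>C[C:3](=O)[O:8]/[C:7](c1ccco1)=[CH:9]\[CH:2]=[O:5]`: O8-C3 forms and O5-C3 breaks. The acetyl carbon C3 leaves O5, the oxygen on the alkene carbon C2, and arrives on O8, the carbonyl oxygen on C7, the carbon that carries the furan ring. The chain between the two oxygens is rewritten as well. C2-O5 rises to a double bond, O8-C7 drops to a single bond, C7-C9 rises to a double bond and C9-C2 drops to a single bond. In the drawn product, C2 is an aldehyde carbon and C7 holds O8 beside the furan ring.

As drawn, from left to right, this step is a 1,5-shift of an acyl group between the two oxygens of an enol ester of a 1,3-dicarbonyl compound.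

Where do the structures of this step come from? The saddle point and the minima on both sides were optimised at B3LYP-D3(BJ)/def2-SVP in gas phase. Every other level in this text is a single point on those structures.

How high is the saddle point at the geometry's own level? For all that comes, energies are given in electronic energy at B3LYP-D3(BJ)/def2-SVP in the gas phase, unless something else is named, and a barrier is counted from the reactant at its lowest located minimum. The calculation finds a 13.6 kcal/mol barrier in electronic energy above the reactant at its lowest located minimum at B3LYP-D3(BJ)/def2-SVP in the gas phase on the way from `CC(=O)O/C=C\C(=O)c1ccco1`.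

And what separates the two sides once the acyl group has moved? Between `CC(=O)O/C=C\C(=O)c1ccco1` and `CC(=O)O/C(=C\C=O)c1ccco1` lies a reaction energy of 0.9 kcal/mol in electronic energy between the separate, relaxed molecules of the two sides at B3LYP-D3(BJ)/def2-SVP in the gas phase.

What does another functional with a triple-zeta basis set give? Single points yield an 18.6 kcal/mol barrier in electronic energy above the reactant at its lowest located minimum at M06-2X/def2-TZVP//B3LYP-D3(BJ)/def2-SVP in the gas phase. For the two sides of the step, they yield a reaction energy of 2.0 kcal/mol in electronic energy between the separate, relaxed molecules of the two sides at M06-2X/def2-TZVP//B3LYP-D3(BJ)/def2-SVP in the gas phase. In electronic energy in the gas phase, the change from B3LYP-D3(BJ)/def2-SVP to M06-2X/def2-TZVP//B3LYP-D3(BJ)/def2-SVP raises the barrier, counted from the reactant at its lowest located minimum, by 5.0 kcal/mol.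

What happens when the functional changes and the basis set stays? The saddle point now stands at an 18.1 kcal/mol barrier in electronic energy above the reactant at its lowest located minimum at ωB97X-D/def2-TZVP//B3LYP-D3(BJ)/def2-SVP in the gas phase. The two sides are separated by a reaction energy of 3.0 kcal/mol in electronic energy between the separate, relaxed molecules of the two sides at ωB97X-D/def2-TZVP//B3LYP-D3(BJ)/def2-SVP in the gas phase. In electronic energy in the gas phase, the change from B3LYP-D3(BJ)/def2-SVP to ωB97X-D/def2-TZVP//B3LYP-D3(BJ)/def2-SVP raises the barrier, counted from the reactant at its lowest located minimum, by 4.5 kcal/mol.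

And when this functional stays and the basis set changes? On the structures of the step, the calculation arrives at a 17.4 kcal/mol barrier in electronic energy above the reactant at its lowest located minimum at ωB97X-D/6-311+G(d,p)//B3LYP-D3(BJ)/def2-SVP in the gas phase. Its value for the two sides is a reaction energy of 2.7 kcal/mol in electronic energy between the separate, relaxed molecules of the two sides at ωB97X-D/6-311+G(d,p)//B3LYP-D3(BJ)/def2-SVP in the gas phase. In electronic energy in the gas phase, the change from B3LYP-D3(BJ)/def2-SVP to ωB97X-D/6-311+G(d,p)//B3LYP-D3(BJ)/def2-SVP raises the barrier, counted from the reactant at its lowest located minimum, by 3.8 kcal/mol.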